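I look at the step as drawn: `COc1ccc2[C@@H](COCc2[c:5]1[O-:4])c1cc(c(c(c1)OC)OC)OC.[CH3:8][Br:2]>>c1(OC)c(c(OC)cc([C@H]2c3ccc(OC)[c:5]([O:4][CH3:8])c3COC2)c1)OC.[Br-:2]`. The forecaster thought of one backside displacement. O4 should attack C8 from the side opposite Br2, and Br2 should leave in the same act. The forecaster judged the oxygen a moderately soft nucleophile, weaker than an alkoxide because its charge would spread into the ring. It thought the groups beside O4 would make the oxygen slightly more basic and would also get in its way. A methyl carbon as the target should keep that cost small. The forecaster expected an exothermic step, since a strong carbon-oxygen bond would form and bromide would leave as a stable anion. It reasoned that the exothermic drive would be weaker than for an alkoxide. It concluded that the transition state would be fairly early, though not extreme. The forecaster guessed a figure for the barrier on this reasoning. It expected C8-Br2 to be clearly stretched at the saddle point. It expected O4-C8 to be long there, compared with the ether of the product. Each length got a figure of its own.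

Now I read the drawing myself. O4 is bonded to C5 of the ring and bears the negative charge. In the product O4 carries C8 as a methyl group, and bromide stands alone. Two bonds change as drawn. O4-C8 forms. C8-Br2 breaks.

In kind, the step is a substitution of halide by an aryloxide.

The neural network potential OrbMol v2 supplied structures and energies. For the energies, counting starts at the partners' complex, in gas-phase electronic energy, if nothing else is said. How high is the step? The calculation returns a barrier that comes to 12.8 kcal/mol. The blind forecast of 11.0 kcal/mol for the barrier lay 1.8 kcal/mol too low. The barrier is that of one initial conformer.

Next, the shape of the saddle point. The three reacting atoms show an angle O4-C8-Br2 of 178° at the transition state. Bond orders (Wiberg) and charges are those of GFN2-xTB. Bond by bond, I note O4-C8 with a bond order of 0.34 at the saddle point and C8-Br2 with a bond order of 0.55. On the ring side I note C5-O4 with a bond order of 1.30. I commit to those and turn to charge. The substrate has given up charge at the saddle point, and the bromomethane has taken up charge at the saddle point.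

Now the lengths. For the breaking bond I note C8-Br2 of length 1.96 Å at the path's reactant end. Then comes a C8-Br2 distance of 2.37 Å at the transition state. The forecast of 2.30 Å for C8-Br2 was 0.07 Å too short. One bond remains. For the forming bond I note an O4-C8 length of 1.44 Å at the product end of the path. Then comes an O4-C8 distance of 2.02 Å in the transition structure. The guess of 2.02 Å for O4-C8 proved right to the printed digit. The potential imitates ωB97M-V in def2-TZVPD.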